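A: Take `CC1CCC[C:2](=[O+:1][O-:9])[CH2:7]CC1>>C[C@H]1CCC/[C:2]([O:1][OH:9])=[CH:7]\CC1`: H7-O9 forms and H7-C7 breaks.

B: What else changes in the drawing?

A: C7-C2 rises to a double bond and C2-O1 drops to a single bond. In the reactant O1 carries a formal positive charge and O9 a formal negative charge; in the product both charges are gone, and O9 holds the former H7.

B: Where do these atoms stand?

A: The ring of the reactant has eight members, and one of its carbons bears a methyl group. C2 and C7 are neighbours in that ring. H7 is one of the hydrogens on C7. O1 is bound to C2, and O9 stands at the end of the chain.

B: What name does the step go by?

A: As drawn, from left to right, this step is a 1,4-shift of a hydrogen from the syn alkyl group of a carbonyl oxide to its end oxygen. Hydrogen shifts across the eight-membered ring were not computed, so the 1,4-shift is not shown to be the fastest path of this carbonyl oxide.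

B: Then the questions are open. How high is the barrier? From which point is it counted? Does the number move when the geometries stay and the level changes?

A: For the numbers that come now, energies are given in electronic energy at ωB97M-V/def2-TZVP//B3LYP-D3(BJ)/def2-SVP in the gas phase and a barrier is counted from the reactant at its lowest located minimum, unless something else is named. For the saddle point that carries H7 from C7 to O9, the calculation gives a 20.8 kcal/mol barrier in electronic energy above the reactant at its lowest located minimum at ωB97M-V/def2-TZVP//B3LYP-D3(BJ)/def2-SVP in the gas phase.

B: From where else can the count start?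

A: The path has a minimum of its own at its reactant end. That zero gives a 16.1 kcal/mol barrier in electronic energy above the minimum at the reactant end of the path at ωB97M-V/def2-TZVP//B3LYP-D3(BJ)/def2-SVP in the gas phase.

B: Now the level. Keep the geometries and change the method of the energy. What comes out?

A: With the saddle point and the minima on both sides kept as optimised at B3LYP-D3(BJ)/def2-SVP, the barrier in electronic energy above the reactant at its lowest located minimum in the gas phase comes to 20.6 kcal/mol at B3LYP-D3(BJ)/def2-SVP, 22.8 kcal/mol at B3LYP/6-31G(d), 23.3 kcal/mol at B3LYP-D3(BJ)/6-31G(d), 20.0 kcal/mol at PBE0-D3(BJ)/def2-TZVP and 20.8 kcal/mol at ωB97M-V/def2-TZVP.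

B: And each shift against the level of the geometry?

A: In electronic energy in the gas phase, the change from B3LYP-D3(BJ)/def2-SVP to B3LYP/6-31G(d)//B3LYP-D3(BJ)/def2-SVP raises the barrier, counted from the reactant at its lowest located minimum, by 2.2 kcal/mol. Then, in electronic energy in the gas phase, the change from B3LYP-D3(BJ)/def2-SVP to B3LYP-D3(BJ)/6-31G(d)//B3LYP-D3(BJ)/def2-SVP raises the barrier, counted from the reactant at its lowest located minimum, by 2.7 kcal/mol. Then, in electronic energy in the gas phase, the change from B3LYP-D3(BJ)/def2-SVP to PBE0-D3(BJ)/def2-TZVP//B3LYP-D3(BJ)/def2-SVP moves the barrier, counted from the reactant at its lowest located minimum, by 0.6 kcal/mol: the two values count as about the same.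

B: Where does the step lead?

A: In the product C2 is bound to O1 and doubly bound to C7, and the chain ends in O9 with the former H7 on it. The drawing of the product carries no formal charge. The step shows a reaction energy of -14.3 kcal/mol in electronic energy between the minima at the two ends of the path at B3LYP-D3(BJ)/def2-SVP in the gas phase. The step also shows a reaction energy of -16.2 kcal/mol in electronic energy between the minima at the two ends of the path at ωB97M-V/def2-TZVP//B3LYP-D3(BJ)/def2-SVP in the gas phase.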